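I start with the drawing, groups and all: `COC[C:8](=[CH2:7])[CH2:2][O:5][C:3](SC)=[S:1]>>COC[C:8]([CH2:7][S:1][C:3](SC)=[O:5])=[CH2:2]`. C8 carries a methoxymethyl group and stands between two methylene carbons, C7 and C2. On the left, C7 is double-bonded to C8, and C2 is singly bonded to C8 and to O5. O5 links C2 to C3. C3 carries a methylthio group and a double bond to S1. On the right, S1 is bonded to C7, and O5 has left C2.

I write down the changes. S1-C7 forms. O5-C2 breaks. C3-O5 rises to a double bond, and S1-C3 drops to a single bond. C2-C8 rises to a double bond, and C8-C7 drops to a single bond. As drawn, from left to right, this step is a concerted [3,3] rearrangement of an O-allylic thiono compound to the S-allylic thiolo compound.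

I fix the geometry next. The saddle point and the minima on both sides were optimised at B3LYP-D3(BJ)/def2-SVP. At the saddle point the reacting atoms form a ring of six atoms, in a chair shape. Every other level is a single point on those geometries.

I have three questions now. What does each of the other levels do to the barrier? How high is the barrier at each level? What reaction energy does each level give?

Energies are given in electronic energy at B3LYP-D3(BJ)/def2-SVP in the gas phase, unless something else is named, and a barrier is counted from the reactant at its lowest located minimum.

I take the shifts one at a time, beginning with a new basis set on the same functional: going from B3LYP-D3(BJ)/def2-SVP to B3LYP-D3(BJ)/def2-TZVP//B3LYP-D3(BJ)/def2-SVP, in electronic energy in the gas phase, lowers the barrier, counted from the reactant at its lowest located minimum, by 2.6 kcal/mol. Then I take the level with the name B3LYP in it and another basis set: going from B3LYP-D3(BJ)/def2-SVP to B3LYP/6-31G(d)//B3LYP-D3(BJ)/def2-SVP, in electronic energy in the gas phase, lowers the barrier, counted from the reactant at its lowest located minimum, by 1.5 kcal/mol (this shift includes the effect of dropping the dispersion correction). Last, I take another functional with another basis set: going from B3LYP-D3(BJ)/def2-SVP to M06-2X/6-311+G(d,p)//B3LYP-D3(BJ)/def2-SVP, in electronic energy in the gas phase, raises the barrier, counted from the reactant at its lowest located minimum, by 4.2 kcal/mol.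

Now I want the barriers themselves, in that same order. The calculation gives me a barrier of 26.2 kcal/mol in electronic energy above the reactant at its lowest located minimum at B3LYP-D3(BJ)/def2-SVP in the gas phase as my starting point. Next in my order stands a barrier of 23.6 kcal/mol in electronic energy above the reactant at its lowest located minimum at B3LYP-D3(BJ)/def2-TZVP//B3LYP-D3(BJ)/def2-SVP in the gas phase. Then comes a barrier of 24.7 kcal/mol in electronic energy above the reactant at its lowest located minimum at B3LYP/6-31G(d)//B3LYP-D3(BJ)/def2-SVP in the gas phase. My last computed barrier is a barrier of 30.4 kcal/mol in electronic energy above the reactant at its lowest located minimum at M06-2X/6-311+G(d,p)//B3LYP-D3(BJ)/def2-SVP in the gas phase.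

That leaves the two ends of the step, and I keep the same order. My starting point here is a reaction energy of -12.9 kcal/mol in electronic energy between the separate, relaxed molecules of the two sides at B3LYP-D3(BJ)/def2-SVP in the gas phase. Next I note a reaction energy of -16.1 kcal/mol in electronic energy between the separate, relaxed molecules of the two sides at B3LYP-D3(BJ)/def2-TZVP//B3LYP-D3(BJ)/def2-SVP in the gas phase. Then comes a reaction energy of -15.3 kcal/mol in electronic energy between the separate, relaxed molecules of the two sides at B3LYP/6-31G(d)//B3LYP-D3(BJ)/def2-SVP in the gas phase. I end with a reaction energy of -13.2 kcal/mol in electronic energy between the separate, relaxed molecules of the two sides at M06-2X/6-311+G(d,p)//B3LYP-D3(BJ)/def2-SVP in the gas phase.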